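`Cl[C:2]([CH:8]=[CH2:3])=[CH2:1].CC[C:5](C)=[S:7]`

Two bonds have to be made in this step, C1-C5 and C3-S7: `Cl[C:2]([CH:8]=[CH2:3])=[CH2:1].CC[C:5](C)=[S:7]>>CC[C@@:5]1(C)[CH2:1][C:2](Cl)=[CH:8][CH2:3][S:7]1`. In the drawn structures C5-S7 drops to a single bond. C1-C2 and C8-C3 each drop to a single bond as well, and C2-C8 rises to a double bond. The product holds a ring of six atoms, with the chlorine still on C2 and the methyl and ethyl groups still on C5.

As drawn, from left to right, this step is a hetero-Diels-Alder reaction of a diene with a thiocarbonyl compound.

How high is the barrier of this step, and is that height one number or several? What changes with the kind of energy, and what changes when the same geometries are taken to other levels of theory?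

Start with the bare electronic energy. Here the level is ωB97M-V/def2-TZVP//B3LYP-D3(BJ)/def2-SVP in the gas phase, energies are told in electronic energy and a barrier is measured from the separated molecules, save where something else is named. The saddle point of this step presents a 13.2 kcal/mol barrier at ωB97M-V/def2-TZVP//B3LYP-D3(BJ)/def2-SVP in the gas phase, in electronic energy, above the separated molecules.

What happens once vibration enters? Zero-point energy is the vibrational energy that a molecule keeps even in its lowest state. With this term included, the step presents a 14.6 kcal/mol barrier at ωB97M-V/def2-TZVP//B3LYP-D3(BJ)/def2-SVP in the gas phase, in electronic energy with zero-point energy, above the separated molecules. Each such move can also be read as a shift on the level of the geometries. Going from electronic energy to electronic energy with zero-point energy at B3LYP-D3(BJ)/def2-SVP in the gas phase raises the barrier, counted from the separated molecules, by 1.4 kcal/mol.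

What about enthalpy? For this kind of energy the calculation has a 14.0 kcal/mol barrier at ωB97M-V/def2-TZVP//B3LYP-D3(BJ)/def2-SVP in the gas phase, in enthalpy, above the separated molecules. Going from electronic energy to enthalpy at B3LYP-D3(BJ)/def2-SVP in the gas phase moves the barrier, counted from the separated molecules, by 0.8 kcal/mol: the two values count as about the same.

And free energy? The saddle point now comes out with a 28.0 kcal/mol barrier at ωB97M-V/def2-TZVP//B3LYP-D3(BJ)/def2-SVP in the gas phase, in free energy (harmonic, 1 atm), above the separated molecules. Going from electronic energy to free energy (harmonic, 1 atm) at B3LYP-D3(BJ)/def2-SVP in the gas phase raises the barrier, counted from the separated molecules, by 14.8 kcal/mol.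

Does the treatment of the low modes matter? With those modes handled in the other way, the step presents a 28.4 kcal/mol barrier at ωB97M-V/def2-TZVP//B3LYP-D3(BJ)/def2-SVP in the gas phase, in free energy (low modes after Grimme, 1 atm), above the separated molecules. Going from electronic energy to free energy (low modes after Grimme, 1 atm) at B3LYP-D3(BJ)/def2-SVP in the gas phase raises the barrier, counted from the separated molecules, by 15.2 kcal/mol.

One choice remains, the standard state. On the other standard state, the harmonic treatment gives a 26.1 kcal/mol barrier at ωB97M-V/def2-TZVP//B3LYP-D3(BJ)/def2-SVP in the gas phase, in free energy (harmonic, 1 M), above the separated molecules. The low-mode treatment on that state gives a 26.6 kcal/mol barrier at ωB97M-V/def2-TZVP//B3LYP-D3(BJ)/def2-SVP in the gas phase, in free energy (low modes after Grimme, 1 M), above the separated molecules. These two also appear as shifts. Going from electronic energy to free energy (harmonic, 1 M) at B3LYP-D3(BJ)/def2-SVP in the gas phase raises the barrier, counted from the separated molecules, by 12.9 kcal/mol. Going from electronic energy to free energy (low modes after Grimme, 1 M) at B3LYP-D3(BJ)/def2-SVP in the gas phase raises the barrier, counted from the separated molecules, by 13.4 kcal/mol.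

What do other levels of theory make of the same saddle point? One set of structures, the saddle point and the minima on both sides as optimised at B3LYP-D3(BJ)/def2-SVP, gives a barrier in electronic energy above the separated molecules in the gas phase of 6.4 kcal/mol at B3LYP-D3(BJ)/def2-SVP, 10.0 kcal/mol at B3LYP-D3(BJ)/def2-TZVP, 10.7 kcal/mol at M06-2X/6-311+G(d,p) and 13.2 kcal/mol at ωB97M-V/def2-TZVP.

How does each of the other levels stand against the one that produced the geometries? With B3LYP-D3(BJ)/def2-SVP as the reference, B3LYP-D3(BJ)/def2-TZVP//B3LYP-D3(BJ)/def2-SVP gives a barrier, counted from the separated molecules, that is 3.6 kcal/mol higher, in electronic energy in the gas phase. With B3LYP-D3(BJ)/def2-SVP as the reference, M06-2X/6-311+G(d,p)//B3LYP-D3(BJ)/def2-SVP gives a barrier, counted from the separated molecules, that is 4.3 kcal/mol higher, in electronic energy in the gas phase.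

Where does the step lead, once the ring has closed? The step shows a -36.5 kcal/mol reaction energy at ωB97M-V/def2-TZVP//B3LYP-D3(BJ)/def2-SVP in the gas phase, in electronic energy, between the minima at the two ends of the path. The path also carries a -32.9 kcal/mol reaction energy at B3LYP-D3(BJ)/def2-SVP in the gas phase, in electronic energy, between the minima at the two ends of the path.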